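Begin with what sits on the reacting atoms. The alkene `[CH2:8]=[C:4](C)C1CC1` has two different ends: C4 carries a methyl group and a cyclopropyl group, and C8 is a bare methylene end. Its partner, diazomethane, `[CH2:1]=[N+:6]=[N-:3]`, is a row of three heavy atoms, with the carbon C1 at one end, N6 in the middle and N3 at the other end. C1 carries two hydrogens. The two ends of the row can meet the two ends of the alkene in two ways, and each way closes a five-membered ring.

In the path called substituted carbon at nitrogen, C1-C8 forms and N3-C4 forms, written in full as `[CH2:1]=[N+:6]=[N-:3].C[C:4](C1CC1)=[CH2:8]>>C[C@:4]1(C2CC2)[N:3]=[N:6][CH2:1][CH2:8]1`. In its product, `C[C@@:4]1(C2CC2)[CH2:8][CH2:1][N:6]=[N:3]1`, C4 with both of its groups is bonded to N3. In the path called substituted carbon at carbon, C1-C4 forms and N3-C8 forms, written in full as `[CH2:1]=[N+:6]=[N-:3].C[C:4](C1CC1)=[CH2:8]>>C[C@@:4]1(C2CC2)[CH2:1][N:6]=[N:3][CH2:8]1`. In its product, `C[C:4]1(C2CC2)[CH2:1][N:6]=[N:3][CH2:8]1`, C4 is bonded to C1, and the methylene carbon C8 is bonded to N3. On both paths the bond between C1 and N6 drops to a single bond, and so does the bond between C4 and C8.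

The forecaster reasoned that C1 should go for the open end at C8 and not for C4 with its two groups. It reasoned that a partial positive charge would develop at C4 on that path. The forecaster argued that the methyl group and especially the cyclopropyl group should stabilise that charge. The other transition state was thought to lack this help. The forecaster expected that the substituted carbon at nitrogen path would have the lower barrier. It also put a size on the gap that it expected between the two paths.

Barriers are counted from the separated molecules; unless something else is named they are given in electronic energy, in the gas phase, at ωB97M-V/def2-TZVP//B3LYP-D3(BJ)/def2-SVP. The blind forecast that the substituted carbon at nitrogen path would have the lower barrier holds: the barrier in electronic energy above the separated molecules at ωB97M-V/def2-TZVP//B3LYP-D3(BJ)/def2-SVP in the gas phase on the substituted carbon at nitrogen path, 17.6 kcal/mol, is lower than that on the substituted carbon at carbon path, 19.4 kcal/mol. As to the size of the difference, the blind forecast of 5.0 kcal/mol for the gap by which the substituted carbon at nitrogen path would lie below the other, both barriers taken in electronic energy above the separated molecules at ωB97M-V/def2-TZVP//B3LYP-D3(BJ)/def2-SVP in the gas phase, came out 3.2 kcal/mol too large.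

Now for each path up to its transition state, where the reacting atoms form a ring of five atoms. The bond orders are of Wiberg's kind, in the IAO basis, at B3LYP-D3(BJ)/def2-SVP. Take the substituted carbon at nitrogen path. C1-C8 stands at 36% of its change in bond order at the transition state of the substituted carbon at nitrogen path, and N3-C4 stands at 28% of its change in bond order. The substituted carbon at carbon path comes next. C1-C4 stands at 36% of its change in bond order at the transition state of the substituted carbon at carbon path, and N3-C8 stands at 32% of its change in bond order. C1-C4 and N3-C8 are about equally far along at the transition state of the substituted carbon at carbon path.

With both paths laid out, the two barriers can be placed against each other. The barrier in electronic energy above the separated molecules at ωB97M-V/def2-TZVP//B3LYP-D3(BJ)/def2-SVP in the gas phase of the substituted carbon at nitrogen path lies 1.8 kcal/mol below that of the substituted carbon at carbon path, and the substituted carbon at nitrogen path is favoured over the substituted carbon at carbon path, of the paths computed.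

What differs at the two transition states? How far along are they? The mean share of their change in bond order that the two forming bonds have made at the transition state of the substituted carbon at carbon path, 34%, and that at the transition state of the substituted carbon at nitrogen path, 32%, are about the same, and the transition state is early in both paths. How evenly do the two forming bonds move on each path? The synchronicity at the transition state of the substituted carbon at carbon path, 0.94, is larger than that at the transition state of the substituted carbon at nitrogen path, 0.87.

One further pair of barriers remains. The barrier in electronic energy above the separated molecules at B3LYP-D3(BJ)/def2-SVP in the gas phase on the substituted carbon at nitrogen path, 13.6 kcal/mol, is lower than that on the substituted carbon at carbon path, 15.7 kcal/mol. And the two products? The reaction energy in electronic energy between the separate, relaxed molecules of the two sides at ωB97M-V/def2-TZVP//B3LYP-D3(BJ)/def2-SVP in the gas phase on the substituted carbon at nitrogen path, -40.3 kcal/mol, is lower than that on the substituted carbon at carbon path, -36.7 kcal/mol.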